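In this reaction, `COC(=O)[C:4](C#N)=[N+:5]=[N-:6].OC[C:7]#[CH:9]>>COC(=O)[C@:4]1(C#N)[N:5]=[N:6][C:7](CO)=[CH:9]1`, which bonds have to be made and broken, and how far does the computed barrier depend on the kind of calculation?

Two bonds have to be made, C4-C9 and N6-C7, and no bond breaks outright. As drawn, from left to right, this step is a 1,3-dipolar cycloaddition of a diazo compound to an alkyne.

Let us read the two partners as drawn. The diazo compound is `COC(=O)[C:4](C#N)=[N+:5]=[N-:6]`. Its carbon C4 bears no hydrogen; it carries a methyl ester group, a cyano group and the chain of two nitrogens, N5 and N6, with a positive formal charge on N5 and a negative one on the end atom N6. The alkyne is `[CH:9]#[C:7]CO`. Its triple bond joins C7 and C9. C9 is the end of the chain and bears one hydrogen, while C7 bears a hydroxymethyl group, whose oxygen is an alcohol.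

Now the pairing. The diazo carbon C4 is joined to C9, the alkyne carbon with the hydrogen, and the end nitrogen N6 is joined to C7, the alkyne carbon with the hydroxymethyl group. Three further bonds are involved. C4-N5, drawn double in the diazo compound, drops to a single bond. C7-C9 goes from a triple to a double bond. N5-N6 is drawn double on both sides of the arrow.

The product is `COC(=O)[C@@:4]1(C#N)[CH:9]=[C:7](CO)[N:6]=[N:5]1`. What is new in it is a ring of five atoms, C4, N5, N6, C7 and C9, drawn without formal charges. C4 is now a saturated ring carbon that bears both the ester group and the cyano group, and C9 keeps its hydrogen.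

On geometries from B3LYP-D3(BJ)/def2-SVP throughout: electronic energies in the gas phase, with barriers from the separated molecules. -6.8 kcal/mol: by so much this step's barrier moves from B3LYP/def2-SVP, 21.9 kcal/mol, to B3LYP-D3(BJ)/def2-SVP, 15.1 kcal/mol. In its class, 226 steps computed alike, the same change comes to -7.9 kcal/mol in the median and to between -9.7 kcal/mol and -6.2 kcal/mol in eight of ten: this step lies inside that span. Add the class's median to a barrier at B3LYP/def2-SVP: in eight of ten or more of these steps the sum lay within 1.8 kcal/mol of the barrier at B3LYP-D3(BJ)/def2-SVP; on a next step of the class allow for as much. For this step the sum is 14.0 kcal/mol and the barrier at B3LYP-D3(BJ)/def2-SVP 15.1 kcal/mol: 1.1 kcal/mol apart, within the allowance.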